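`O=C1CC[N+:3](=[CH2:2])[N-:1]1.Clc1ccc([C:5]#[CH:9])cc1>>O=C1CC[N:3]2[CH2:2][C:5](c3ccc(Cl)cc3)=[CH:9][N:1]12`

`O=C1CC[N+:3](=[CH2:2])[N-:1]1.Fc1c(F)c(F)c([C:5]#[CH:9])c(F)c1F>>O=C1CC[N:3]2[CH2:2][C:5](c3c(F)c(F)c(F)c(F)c3F)=[CH:9][N:1]12`

As drawn, from left to right, either reaction is a 1,3-dipolar cycloaddition of an azomethine imine to an alkyne.

In the 4-chlorophenyl member and the pentafluorophenyl member alike, the azomethine imine is the same molecule, `O=C1CC[N+:3](=[CH2:2])[N-:1]1`: a five-membered ring of N1, N3, two methylene carbons and a carbonyl carbon, with N1 bonded to N3 and to the carbonyl carbon. N3 carries the formal positive charge and a double bond to the exocyclic methylene carbon C2; N1 carries the formal negative charge. Each alkyne is a terminal one with the triple bond C5-C9: C9 bears a hydrogen and C5 bears an aryl ring. In both reactions two bonds form, C2-C5 and N1-C9, and no bond breaks. C2-N3 drops to a single bond, and C5-C9, triple as drawn, is a double bond in the product.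

The group that is changed is the aryl ring on C5, an atom that gains a bond. In the 4-chlorophenyl member, `[CH:9]#[C:5]c1ccc(Cl)cc1`, this ring carries one chlorine para to the alkyne; in the pentafluorophenyl member, `[CH:9]#[C:5]c1c(F)c(F)c(F)c(F)c1F`, each of its five remaining ring positions carries a fluorine. The products, `O=C1CC[N:3]2[CH2:2][C:5](c3ccc(Cl)cc3)=[CH:9][N:1]12` and `O=C1CC[N:3]2[CH2:2][C:5](c3c(F)c(F)c(F)c(F)c3F)=[CH:9][N:1]12`, are bicyclic: a new five-membered ring of N1, N3, C2, C5 and C9 shares both nitrogens with the original ring. In this new ring C2 is a methylene carbon between N3 and C5, while C9 keeps its hydrogen and is bonded to N1.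

The energies at both levels rest on the geometries optimised at B3LYP-D3(BJ)/def2-SVP; a gap is called only where it is larger than 1.0 kcal/mol; for either member a barrier is the height above the separated molecules; the barriers are given in electronic energy, in the gas phase.

The barriers at B3LYP-D3(BJ)/def2-SVP are 6.8 kcal/mol for the 4-chlorophenyl member and 3.2 kcal/mol for the pentafluorophenyl member, a gap of 3.6 kcal/mol with the pentafluorophenyl member as the lower.

At B3LYP-D3(BJ)/def2-TZVP the calculation gives 11.0 kcal/mol for the 4-chlorophenyl member and 8.1 kcal/mol for the pentafluorophenyl member; between the two lies a gap of 2.9 kcal/mol, the pentafluorophenyl member being the lower.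

Between B3LYP-D3(BJ)/def2-SVP and B3LYP-D3(BJ)/def2-TZVP the two barriers move by +4.2 kcal/mol (the 4-chlorophenyl member) and +4.9 kcal/mol (the pentafluorophenyl member); the gap between the two, counted as the pentafluorophenyl member's barrier less the 4-chlorophenyl member's, changes from -3.6 kcal/mol to -2.9 kcal/mol, by 0.7 kcal/mol.

Over 150 counted pairs, made of 171 reactions of this class, the median size of a barrier's move is 4.1 kcal/mol, that of a gap's move 0.2 kcal/mol; 0.7 kcal/mol or less is the move of eight gaps in ten; of the 104 pairs with a called gap at B3LYP-D3(BJ)/def2-SVP the order is the same at B3LYP-D3(BJ)/def2-TZVP for 94, the other way round for 1 and too close to call for 9; this pair is among those counted.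

Turning to a further pair of the class, the gap at B3LYP-D3(BJ)/def2-SVP stands for the gap at B3LYP-D3(BJ)/def2-TZVP, give or take 0.7 kcal/mol in eight cases of ten; a barrier by itself moves by 4.1 kcal/mol in the median, at least twice as far as a gap (0.2 kcal/mol); what is counted is what the change of level does to a pair's gap, not the error of either level.

This pair's gap moves by 0.7 kcal/mol, within the allowance of 0.7 kcal/mol; and the order stands: the lower barrier is the pentafluorophenyl member's at B3LYP-D3(BJ)/def2-SVP and at B3LYP-D3(BJ)/def2-TZVP.

How often such an estimate holds was counted on some computed cases of the class; for further cases it may hold less often.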